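`CC(=O)OC[S:9]C.C[C:7](=[O:5])[O:3][OH:2]`

We have two molecules on the board. In the first, S9 carries a methyl group on one side and a methylene on the other, and that methylene is tied to the single-bonded oxygen of an acetate ester. In the second, a methyl group sits on C7, and C7 also carries the double-bonded O5 and the single-bonded O3. O3 is joined to O2, and O2 bears H2.

Written out, the step is `CC(=O)OC[S:9]C.C[C:7](=[O:5])[O:3][OH:2]>>CC(=O)OC[S@@:9](C)=[O:2].C[C:7]([OH:5])=[O:3]`. The step drawn here, read from left to right, is an oxidation of a sulfide or thiophene at sulfur by a peracid. The barrier is computed for the neutral sulfide and the neutral peracid in the gas phase, so it gives no rate, and this step alone does not show how a sulfide compares with its sulfoxide.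

Now we read the drawing from left to right. On the right-hand side, O2 sits on S9 and the former H2 sits on O5. S9-O2 forms and H2-O5 forms, O2-H2 breaks and O2-O3 breaks. That makes two bonds formed and two broken. At C7 the two oxygens trade roles: O3-C7 rises to a double bond, and C7-O5 drops to a single bond.

We fix our terms for the numbers: energies are given in electronic energy at B3LYP-D3(BJ)/def2-SVP in the gas phase and a barrier is counted from the complex of the two partners, unless something else is named. The bond orders are of Wiberg's kind, in the IAO basis. The path runs in one stage.

Let us put our eyes on S9 and O2, then on H2 and O5, then on O3: once 5% of the stretch of the path in which the bonds change lies behind, the electronic energy at B3LYP-D3(BJ)/def2-SVP in the gas phase has come to 9.0 kcal/mol above the complex of the two partners; S9-O2 measures 2.49 Å (bond order 0.10), H2-O5 measures 1.76 Å (0.10), O2-H2 measures 0.99 Å (0.74), O2-O3 measures 1.50 Å (0.87).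

Where along that stretch does the transition state lie? The transition state comes at 40% of the stretch of the path in which the bonds change. The calculation gives the climb to it as a 15.0 kcal/mol barrier at B3LYP-D3(BJ)/def2-SVP in the gas phase, in electronic energy, above the complex of the two partners. Right beside it stands a 23.4 kcal/mol barrier at ωB97M-V/def2-TZVP//B3LYP-D3(BJ)/def2-SVP in the gas phase, in electronic energy, above the complex of the two partners.

Is this transition state early or late? Early or late is judged here by the bond orders: on average the four forming and breaking bonds have come 27% of their way at the transition state (early under 40%, late over 60%), which makes it early; the place on the way, in per cent of the stretch, is a second measure.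

Do the bonds change together or one after the other? Along the path O2-O3 changes before H2-O5, and along the path O2-H2 lags behind S9-O2. Along the path H2-O5 and O2-H2 change together.

Where does each of the two bonds at H2 reach the middle of its change? H2-O5 reaches half of its change at 85% of the stretch of the path in which the bonds change, and O2-H2 reaches half of its change at 86% of that stretch. And O2-O3 and S9-O2? O2-O3 reaches half of its change at 41% of that stretch, and S9-O2 reaches half of its change at 51% of that stretch.

Now we return to O2 and its bonds to S9, O3 and H2: once 77% of the stretch of the path in which the bonds change lies behind, the electronic energy at B3LYP-D3(BJ)/def2-SVP in the gas phase has come to 5.5 kcal/mol above the complex of the two partners; S9-O2 measures 1.76 Å (bond order 0.88), H2-O5 measures 1.49 Å (0.28), O2-H2 measures 1.10 Å (0.58), O2-O3 measures 2.19 Å (0.12).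

The path goes on beyond the point at 77% of that stretch: the energy there is still 39.1 kcal/mol above the minimum at the product end of the path. For the step as a whole, the calculation arrives at a -33.6 kcal/mol reaction energy at B3LYP-D3(BJ)/def2-SVP in the gas phase, in electronic energy, between the minima at the two ends of the path. A basis as small as def2-SVP describes oxidised sulfur poorly. This step's reaction energy is better taken from ωB97M-V/def2-TZVP, which on the same geometries gives -44.7 kcal/mol.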